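`C/[N:7]=[CH:6]/[CH:9]=[C:2](/c1cccc(F)c1)[O:4][C:3](C)=O>>C[N:7](/[CH:6]=[CH:9]\[C:2](c1cccc(F)c1)=[O:4])[C:3](C)=O`

`C/[N:7]=[CH:6]/[CH:9]=[C:2](/c1c(F)c(F)c(F)c(F)c1F)[O:4][C:3](C)=O>>C[N:7](/[CH:6]=[CH:9]\[C:2](c1c(F)c(F)c(F)c(F)c1F)=[O:4])[C:3](C)=O`

Taken from left to right as drawn, the one reaction is a 1,5-shift of an acyl group from oxygen to nitrogen and so is the other.

The 3-fluorophenyl member and the pentafluorophenyl member are built on the same chain, running N7, C6, C9, C2, O4, and the same acetyl group, whose carbonyl carbon is C3. A synthetic chemist reads the left-hand side of each reaction as an imine at one end of that chain and an enol ester at the other: a methyl group sits on N7, and C3 is bonded to O4. The right-hand side of each reaction is a single molecule with an amide at N7 and an aryl ketone at C2. The right-hand side has the new N7-C3 bond, and the O4-C3 bond is gone. C6-C9 rises to a double bond. C2-O4 rises to a double bond. N7-C6 drops to a single bond. C9-C2 drops to a single bond.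

The one group that is changed is the aryl ring: the 3-fluorophenyl member carries a 3-fluorophenyl ring, and the pentafluorophenyl member carries a pentafluorophenyl ring. On both sides of both reactions this ring is bonded to C2, which is itself an atom whose bonds change. C2 is next to O4, the atom that holds C3 on the left-hand side, and N7 stands at the other end of the chain. All the fluorine atoms are on the ring, outside the chain.

A difference of 1.0 kcal/mol or less is too close to call; above that, the lower reaction energy is the more negative or less positive one; right-hand side less left-hand side, taken between the reactant and the product, each at its lowest located minimum: that is either member's reaction energy; what is compared throughout is the electronic reaction energy in the gas phase; structures are not part of the comparison: reactants and products are those optimised at B3LYP-D3(BJ)/def2-SVP for both levels.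

The 3-fluorophenyl member has a reaction energy of -11.1 kcal/mol at B3LYP/def2-SVP, the pentafluorophenyl member one of -8.8 kcal/mol: a difference of 2.3 kcal/mol, and the 3-fluorophenyl member lies lower.

For the reaction energy at B3LYP-D3(BJ)/def2-SVP the calculation returns -12.4 kcal/mol for the 3-fluorophenyl member and -9.9 kcal/mol for the pentafluorophenyl member; the two differ by 2.5 kcal/mol, with the 3-fluorophenyl member the lower.

The difference, the pentafluorophenyl member's reaction energy less the 3-fluorophenyl member's, is what a formal exchange would cost or give: the pentafluorophenyl member's reaction forwards together with the 3-fluorophenyl member's backwards.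

The 3-fluorophenyl member's reaction energy shifts by -1.3 kcal/mol between B3LYP/def2-SVP and B3LYP-D3(BJ)/def2-SVP; the pentafluorophenyl member's shifts by -1.1 kcal/mol; the difference reads +2.3 kcal/mol at B3LYP/def2-SVP and +2.5 kcal/mol at B3LYP-D3(BJ)/def2-SVP and so changes by 0.2 kcal/mol.

Within the class (170 counted pairs from 149 reactions), the median sizes are 2.9 kcal/mol for the shift of a reaction energy and 0.6 kcal/mol for the change of a difference; in eight pairs out of ten the change stays at 2.2 kcal/mol or less; a lower member can be named at B3LYP/def2-SVP in 112 pairs: at B3LYP-D3(BJ)/def2-SVP the same member is lower in 101, the other in none, and the call is too close in 11; that count includes this pair.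

If the pair is a new one of this class, the difference at B3LYP/def2-SVP serves as the estimate at B3LYP-D3(BJ)/def2-SVP, to within 2.2 kcal/mol eight times out of ten; in 101 of the 112 ranked pairs the lower member stays the same; for a single reaction energy the median shift is 2.9 kcal/mol, two times the difference's 0.6 kcal/mol or more; agreement between the two settings is counted; the accuracy of either level is a separate matter.

Carried over unchanged, this pair's difference would be off by 0.2 kcal/mol, within the 2.2 kcal/mol allowed; the ranking is the same both times: the 3-fluorophenyl member lies lower at B3LYP/def2-SVP and at B3LYP-D3(BJ)/def2-SVP.

How often such an estimate holds was counted on some computed cases of the class; for further cases it may hold less often.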